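What could the forecaster see? It saw the structures, the bonds that change, the level, the medium and the question; it saw no number from the calculation. The step lay before it as `COC(OC)[C@@H:8]1[CH:6]=[C:9](OC)[C:4]1=O>>COC(OC)/[CH:8]=[CH:6]\[C:9](OC)=[C:4]=O`. The left side holds a four-membered ring. Its atoms are C4, C8, C6 and C9. C4 carries the carbonyl oxygen, C9 carries a methoxy group, and C8 carries a carbon with two methoxy groups. On the right the ring is gone: C4-C8 breaks, C6-C8 rises to a double bond, C9-C6 drops to a single bond and C4-C9 rises to a double bond, with C4 as the central carbon of the ketene. The step drawn here, read from left to right, is an electrocyclic ring opening of a cyclobutenone to a vinylketene.

Three things have to be known: how high the barrier is, how long C4-C8 is at the transition state, and where on the path that transition state sits. The forecaster reasoned that the methoxy group on C9 would ease the opening. It reasoned that the oxygen lone pair should support a growing electron deficiency at C4 during the stretch of C4-C8, which is probably mistaken, since in the cyclobutenone that lone pair donates towards C6 rather than C4. The forecaster assumed that the substituent on C8 would rotate inward, and it judged that direction somewhat unfavourable. The forecaster concluded that this cost should partly offset the supposed help from the methoxy group. It expected the two effects to leave a moderately activated opening. For C4-C8 at the transition state the forecaster expected a bond stretched past a single bond and still short of a nonbonded separation. The forecaster reasoned that the ring would give up its stored energy gradually and that the conjugated ketene would be only partly formed at that point. It concluded that the transition state should be central.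

How high, then, is the climb? Energies are given in free energy (low modes after Grimme, 1 M) at ωB97M-V/def2-TZVP//B3LYP-D3(BJ)/def2-SVP in the gas phase, unless something else is named, and a barrier is counted from the minimum at the reactant end of the path. The calculation gives a barrier of 34.0 kcal/mol in free energy (low modes after Grimme, 1 M) above the minimum at the reactant end of the path at ωB97M-V/def2-TZVP//B3LYP-D3(BJ)/def2-SVP in the gas phase. The blind forecast of 27.0 kcal/mol for the barrier in free energy (low modes after Grimme, 1 M) above the minimum at the reactant end of the path at ωB97M-V/def2-TZVP//B3LYP-D3(BJ)/def2-SVP in the gas phase came out 7.0 kcal/mol too low.

What stands at the far end of the path? The computed profile closes with a reaction energy in free energy (low modes after Grimme, 1 M) between the minima at the two ends of the path at ωB97M-V/def2-TZVP//B3LYP-D3(BJ)/def2-SVP in the gas phase that comes to 10.0 kcal/mol.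

Next comes the geometry: how long is the breaking bond at the top of the barrier? The optimised structures show C4-C8 measuring 1.56 Å at the reactant end of the path, then C4-C8 measuring 2.27 Å at the transition state. The forecast of 2.15 Å for C4-C8 came out 0.12 Å too short, which counts as a hit.

Which charges do C4 and C8 carry? Charges are IAO charges and bond orders are Wiberg bond orders in the IAO basis, at B3LYP-D3(BJ)/def2-SVP. The carbonyl carbon has a charge of 0.35 e on C4 at the reactant end of the path and a charge of 0.35 e on C4 at the transition state. At the other end of the breaking bond stand a charge of -0.17 e on C8 at the reactant end of the path and a charge of -0.23 e on C8 at the transition state.

How far has each bond come at the saddle point? The structure there has a C4-C8 bond order of 0.32, beside a C4-C9 bond order of 1.30. The remaining two bonds of the change show a C6-C8 bond order of 1.42 and a C9-C6 bond order of 1.32. C4-C8 stands at 70% of its change in bond order. Along the path the bonds change in one stage. Concerning the position of the saddle point on the path, the blind forecast that the transition state would be central does not hold: this is a late transition state.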